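`C[N+:8](=[CH2:5])[N-:7]C(=O)C(F)(F)F.CS(=O)(=O)[C:4](C)=[CH2:6]`

The bonds to be made join labelled atoms of two separate molecules, C5 to C4 and N7 to C6, in `C[N+:8](=[CH2:5])[N-:7]C(=O)C(F)(F)F.CS(=O)(=O)[C:4](C)=[CH2:6]>>CS(=O)(=O)[C@:4]1(C)[CH2:5][N:8](C)[N:7](C(=O)C(F)(F)F)[CH2:6]1`. The step drawn here, read from left to right, is a 1,3-dipolar cycloaddition of an azomethine imine to an alkene.

The azomethine imine is the left-hand molecule, an open chain of C5, N8 and N7. C5 is a methylene end, doubly bonded to N8. N8 carries a methyl group and the formal positive charge. N7 carries the formal negative charge and a trifluoroacetyl group, attached through its carbonyl carbon. The alkene is the right-hand molecule, with its double bond between C4 and C6. C6 is a methylene end. C4 bears a methyl group and a methylsulfonyl group, attached through sulfur.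

The product side holds one neutral molecule, a saturated five-membered ring with two adjacent nitrogens. C5 is now a ring methylene group between C4 and N8, and C6 is a ring methylene group between C4 and N7. C5-N8 drops to a single bond, and C4-C6 drops to a single bond. Neither pair of atoms comes apart, and the formal charges on N7 and N8 are gone. C4 is the one stereocentre of the product, drawn with a defined configuration; its four neighbours are the carbon of the methyl group, the sulfur of the methylsulfonyl group, C5 and C6.

A reaction energy is the difference between the separate, relaxed molecules of the two sides; the comparison is of electronic energies in the gas phase; one set of geometries, optimised at B3LYP-D3(BJ)/def2-SVP, serves both levels. For this step the calculation gives a reaction energy of -48.6 kcal/mol at B3LYP-D3(BJ)/def2-SVP and of -47.0 kcal/mol at ωB97M-V/def2-TZVP, a shift of +1.6 kcal/mol. Over 238 counted steps of this class, the median shift is -1.9 kcal/mol and eight of ten fall between -2.9 kcal/mol and -0.7 kcal/mol; among those counted, this step lies over that span. For a further step in this class, the reaction energy at ωB97M-V/def2-TZVP is estimated as the one at B3LYP-D3(BJ)/def2-SVP less 1.9 kcal/mol, usually to within 1.2 kcal/mol, as far as that span reaches from the median; such a margin covers the move from one level to the other and says nothing of the error left at the second. Applied to this step, the rule turns -48.6 kcal/mol into -50.5 kcal/mol (less 1.9 kcal/mol); the calculation at ωB97M-V/def2-TZVP has -47.0 kcal/mol; the difference, 3.5 kcal/mol, is outside the margin.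

How often such an estimate holds was counted on some computed cases of the class; for further cases it may hold less often.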